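The bonds to be made in `Clc1cccc([C:3]([CH:5]=[C:6]=[O:9])=[O:7])c1.C[C:1]#[C:8]C>>C[c:1]1[o:7][c:3](-c2cccc(Cl)c2)[cH:5][c:6](=[O:9])[c:8]1C` are O7-C1 and C6-C8, and no bond is broken outright. The other changes are changes of bond order.

Take the acylketene `[O:9]=[C:6]=[CH:5][C:3](=[O:7])c1cccc(Cl)c1` atom by atom. C3 is the carbonyl carbon, with O7 as its oxygen, and it carries the meta-chlorophenyl ring. C3 is bonded to C5, the one carbon of the chain that bears a hydrogen. C5 is double-bonded to C6, and C6 is double-bonded to O9, and these three atoms make up the ketene unit. The chain O7, C3, C5, C6 has four atoms, with O7 and C6 at its two ends. The alkyne `C[C:1]#[C:8]C` supplies two atoms, C1 and C8, joined by a triple bond, each bearing a methyl group. Four atoms and two atoms give a ring of six, and the two new bonds are the ones that close it. Both ends of the alkyne carry the same group, so one constitution of product is open.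

In the product `C[c:1]1[o:7][c:3](-c2cccc(Cl)c2)[cH:5][c:6](=[O:9])[c:8]1C` the ring runs O7, C1, C8, C6, C5, C3 and back to O7. With the ring bonds written as localised, C3-C5 rises to a double bond, O7-C3 drops to a single bond and C5-C6 drops to a single bond, while the triple bond C1-C8 drops to a double bond. O7 is now the ring oxygen between C1 and C3, and O9 is the carbonyl oxygen on C6. No hydrogen moves, and the meta-chlorophenyl ring and the two methyl groups stay on the atoms that carried them.

How high is the barrier of this step?

No structure was relaxed in a solvent: each number there rests on single points at the gas-phase geometries and is set against the gas phase; energies are electronic, at B3LYP-D3(BJ)/def2-SVP, the barrier counted from the complex of the two partners; 0.5 kcal/mol or less counts as about the same. The calculation gives this step a barrier of 20.6 kcal/mol in the gas phase. In the conductor-like model acetonitrile raises the barrier by 0.4 kcal/mol and toluene raises it by 0.2 kcal/mol: both count as about the same as in the gas phase. In SMD acetonitrile raises the barrier by 0.1 kcal/mol and toluene lowers it by 0.7 kcal/mol: the first counts as about the same as in the gas phase. For toluene SMD leaves the barrier 0.9 kcal/mol below the conductor-like model's, the larger of the two gaps between the models. The charges are IAO charges. The labelled atoms are, as drawn, the carbonyl atoms O7 and C3, the ketene atoms C5, C6 and O9, and the alkyne carbons C1 and C8; at them O7-C1 and C6-C8 form, C3-C5 rises to a double bond, O7-C3 and C5-C6 each drop to a single bond, C1-C8 drops to a double bond, and O9-C6 is drawn double on both sides. The labelled atoms bear about as much charge, whatever its sign, at the transition state as at the reactant end of the path. Take 100 steps computed alike whose labelled atoms bear about as much charge, signs aside, at the transition state: acetonitrile in the conductor-like model lowers the barrier in 46 of them, leaves it about the same in 36 and raises it in 18; this step is among the 36 with about the same barrier; in SMD acetonitrile leaves this step's barrier about the same.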